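`O=C/[CH:10]=[CH:9]/Cl.C[C:5](=[O:6])[O:8][OH:2]`

I start with the bonds. C10-O2 forms and C9-O2 forms. O2-O8 breaks. O2-H2 breaks, and H2-O6 forms. That is my whole list of made and broken bonds.

Now the molecules. The alkene partner is `O=C/[CH:10]=[CH:9]/Cl`. C10 bears the aldehyde group and C9 bears the chlorine. The peracid is `C[C:5](=[O:6])[O:8][OH:2]`. O2 is the outer oxygen of the peracid, bonded to O8 and to H2. O6 is the carbonyl oxygen on C5.

I write the whole step out: `O=C/[CH:10]=[CH:9]/Cl.C[C:5](=[O:6])[O:8][OH:2]>>O=C[C@H:10]1[C@H:9](Cl)[O:2]1.C[C:5]([OH:6])=[O:8]`. O2 ends up bonded to both alkene carbons, so a three-membered ring closes in `O=C[C@@H:10]1[O:2][C@H:9]1Cl`. C10-C9 drops to a single bond. H2 ends up on O6. C5-O6 drops to a single bond, and O8-C5 rises to a double bond. What is left of the peracid is `CC(=O)O`.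

The saddle point has the aldehyde's carbonyl group s-cis to the reacting double bond beside it. It and the minima on both sides were optimised at B3LYP-D3(BJ)/def2-SVP. Every other level I look at is a single point on those geometries.

My questions are these. How high is the barrier at the level of the geometries? What does each other level make of it? And what does the reaction energy come to at each?

I fix my convention: energies are given in electronic energy at B3LYP-D3(BJ)/def2-SVP in the gas phase, unless something else is named, and a barrier is counted from the separated molecules. For the step I find a barrier in electronic energy above the separated molecules at B3LYP-D3(BJ)/def2-SVP in the gas phase that comes to 19.8 kcal/mol. Across the step I get a -43.6 kcal/mol reaction energy in electronic energy between the separate, relaxed molecules of the two sides at B3LYP-D3(BJ)/def2-SVP in the gas phase.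

I take the other levels one by one. The next level yields a barrier in electronic energy above the separated molecules at M06-2X/6-31G(d)//B3LYP-D3(BJ)/def2-SVP in the gas phase that comes to 33.5 kcal/mol. As for the shift, set against B3LYP-D3(BJ)/def2-SVP, M06-2X/6-31G(d)//B3LYP-D3(BJ)/def2-SVP raises the barrier, counted from the separated molecules, by 13.7 kcal/mol, both in electronic energy in the gas phase. The two sides are separated by a -50.1 kcal/mol reaction energy in electronic energy between the separate, relaxed molecules of the two sides at M06-2X/6-31G(d)//B3LYP-D3(BJ)/def2-SVP in the gas phase.

Then the next name on my list. Here the calculation has a barrier in electronic energy above the separated molecules at PBE0-D3(BJ)/def2-TZVP//B3LYP-D3(BJ)/def2-SVP in the gas phase that comes to 25.5 kcal/mol. Set against B3LYP-D3(BJ)/def2-SVP, PBE0-D3(BJ)/def2-TZVP//B3LYP-D3(BJ)/def2-SVP raises the barrier, counted from the separated molecules, by 5.8 kcal/mol, both in electronic energy in the gas phase. With it goes a -46.1 kcal/mol reaction energy in electronic energy between the separate, relaxed molecules of the two sides at PBE0-D3(BJ)/def2-TZVP//B3LYP-D3(BJ)/def2-SVP in the gas phase.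

One level remains. The single points return a barrier in electronic energy above the separated molecules at ωB97X-D/def2-TZVP//B3LYP-D3(BJ)/def2-SVP in the gas phase that comes to 33.0 kcal/mol. Between the two sides lies a -46.9 kcal/mol reaction energy in electronic energy between the separate, relaxed molecules of the two sides at ωB97X-D/def2-TZVP//B3LYP-D3(BJ)/def2-SVP in the gas phase. For the shift of this one, set against B3LYP-D3(BJ)/def2-SVP, ωB97X-D/def2-TZVP//B3LYP-D3(BJ)/def2-SVP raises the barrier, counted from the separated molecules, by 13.2 kcal/mol, both in electronic energy in the gas phase.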